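Which groups sit on the reacting atoms in `OC[c:11]1[n:1][n:3][cH:7][n:2][n:10]1.CO[C:4]#[CH:6]>>CO[C:4]1=[CH:6][C@:11]2(CO)[N:1]=[N:3][C@H:7]1[N:2]=[N:10]2`?

On the left stands a six-membered ring of four nitrogen atoms and two carbon atoms, `OC[c:11]1[n:1][n:3][cH:7][n:2][n:10]1`. Its two carbons, C11 and C7, lie opposite each other across the ring: C11 carries a hydroxymethyl group, C7 a hydrogen. The partner, `[CH:6]#[C:4]OC`, holds a carbon-carbon triple bond between C4, which carries a methoxy group, and C6, which carries a hydrogen.

The step drawn here, read from left to right, is a Diels-Alder reaction of an azine with an alkyne.

Which new bonds join the two molecules? Two bonds form. C11-C6 links the ring carbon bearing the hydroxymethyl group to the alkyne carbon bearing hydrogen. C7-C4 links the ring carbon bearing hydrogen to the alkyne carbon bearing the methoxy group.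

What becomes of the bonds already there? C6-C4 drops to a double bond. N1-N3 and N10-N2 each rise to a double bond. C11-N1, C11-N10, N3-C7 and N2-C7 each drop to a single bond.

What is new in the product? `CO[C:4]1=[CH:6][C@:11]2(CO)[N:1]=[N:3][C@H:7]1[N:2]=[N:10]2` is a bicycle with C11 and C7 as bridgeheads, joined by three two-atom bridges: C6-C4, N1-N3 and N10-N2. Each bridgehead now carries four single bonds.

Both barriers start from the separated molecules; B3LYP-D3(BJ)/def2-SVP is the level of geometries, harmonic frequencies and energies alike; the gases are ideal, 1 atm each, 298.15 K; in this class two molecules meet at the saddle point. Zero-point energy, thermal enthalpy and entropy all change on the way up; the first two changes, and minus the temperature times the third, make the electronic barrier a free energy of activation. In electronic energy the barrier is 9.5 kcal/mol, in free energy 24.1 kcal/mol: this step's correction comes to +14.6 kcal/mol. The entropy term alone comes to +14.1 kcal/mol: at the saddle point two molecules move as one unit, and free motion has turned into vibration. Over 182 counted steps of the class: a median correction of +14.5 kcal/mol, +12.5 kcal/mol to +16.4 kcal/mol for four in five; this step's correction lies inside that range. For a further step of the class: its electronic barrier plus 14.5 kcal/mol, margin 2.0 kcal/mol: enough in at least four of five counted steps. The rule's answer for this step is 24.0 kcal/mol, the calculated barrier 24.1 kcal/mol; they part by 0.1 kcal/mol: inside the margin.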